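Start with what sits on the reacting atoms of `Fc1cc(F)cc([C:2](/[CH:8]=[CH:6]\[CH:4]=[CH2:7])=[O:5])c1`. C2 is the ketone carbon, bonded to O5, to the difluorophenyl ring and to C8. C8 is joined to C6 by a cis double bond. C6 is bonded to C4, and C4 is bonded to C7, an unsubstituted methylene end. In the product `Fc1cc(F)cc([C:2]2=[CH:8][CH:6]=[CH:4][CH2:7][O:5]2)c1` the chain is a six-membered ring. C7-O5 forms, and nothing breaks. C2-O5 drops to a single bond and C8-C2 rises to a double bond. C6-C8 drops to a single bond, C4-C6 rises to a double bond, and C7-C4 drops to a single bond.

From these structures the forecaster reasoned that the cis double bond would let the two ends reach each other. It reasoned that the bare methylene end should cost nothing extra where the new bond is made. The forecaster thought the aryl group might add somewhat to the climb by stabilising the ketone through conjugation, but it expected such a remote group to count for little. For the energy balance, the forecaster argued that a new single bond to oxygen should slightly outweigh the lost carbonyl double bond, and that the ring closure should therefore release some energy.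

Now an energy is needed, and its convention comes with it: barriers are counted from the reactant at its lowest located minimum; unless something else is named they are given in electronic energy, in the gas phase, at ωB97M-V/def2-TZVP//B3LYP-D3(BJ)/def2-SVP. For the ring closure the calculation finds a barrier of 22.1 kcal/mol in electronic energy above the reactant at its lowest located minimum at ωB97M-V/def2-TZVP//B3LYP-D3(BJ)/def2-SVP in the gas phase. On the height of the climb, the blind forecast of 26.0 kcal/mol for the barrier in electronic energy above the reactant at its lowest located minimum at ωB97M-V/def2-TZVP//B3LYP-D3(BJ)/def2-SVP in the gas phase came out 3.9 kcal/mol too high. Across the whole step the result is a reaction energy in electronic energy between the separate, relaxed molecules of the two sides at ωB97M-V/def2-TZVP//B3LYP-D3(BJ)/def2-SVP in the gas phase that comes to -3.5 kcal/mol. The blind forecast of -4.0 kcal/mol for the reaction energy in electronic energy between the separate, relaxed molecules of the two sides at ωB97M-V/def2-TZVP//B3LYP-D3(BJ)/def2-SVP in the gas phase came out 0.5 kcal/mol too low, which counts as a hit.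

The same saddle point can be quoted in other kinds of energy. With the vibrations at rest counted in, going from electronic energy to electronic energy with zero-point energy at B3LYP-D3(BJ)/def2-SVP in the gas phase moves the barrier, counted from the reactant at its lowest located minimum, by 0.2 kcal/mol, which counts as about the same. Next comes a barrier of 21.0 kcal/mol in enthalpy above the reactant at its lowest located minimum at ωB97M-V/def2-TZVP//B3LYP-D3(BJ)/def2-SVP in the gas phase. One step further, going from electronic energy to free energy (harmonic, 1 atm) at B3LYP-D3(BJ)/def2-SVP in the gas phase raises the barrier, counted from the reactant at its lowest located minimum, by 1.8 kcal/mol. Soft vibrations can be handled another way. In the treatment after Grimme the entropy of each vibration lies between that of a harmonic oscillator and that of a free rotor, closer to the rotor the softer the vibration, while zero-point energy and enthalpy stay harmonic. Handled that way, the ring closure has a barrier of 23.1 kcal/mol in free energy (low modes after Grimme, 1 atm) above the reactant at its lowest located minimum at ωB97M-V/def2-TZVP//B3LYP-D3(BJ)/def2-SVP in the gas phase. What remains is the standard state, and there the harmonic treatment gives a barrier of 23.9 kcal/mol in free energy (harmonic, 1 M) above the reactant at its lowest located minimum at ωB97M-V/def2-TZVP//B3LYP-D3(BJ)/def2-SVP in the gas phase.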